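Which groups sit on the reacting atoms? The step as drawn is `C[C:4]1(C)[O:2][CH:1]=[C:6]1c1ccncc1>>C[C:4](C)=[C:6](c1ccncc1)[CH:1]=[O:2]`. Two methyl groups stand on C4, a pyridine ring, joined through the carbon opposite its nitrogen, stands on C6, and one hydrogen stands on C1.

As drawn, from left to right, this step is a four-electron ring opening of a 2H-oxete.

What is the molecule on the left? Its ring has four atoms, one oxygen and three carbons, and holds one carbon-carbon double bond.

What is the molecule on the right? It is an open-chain aldehyde with a carbon-carbon double bond next to its carbonyl group. Each side of the arrow is one molecule, and the two molecules hold the same atoms.

Which bond is gone? O2-C4 breaks, and this is the one connection between atoms that the drawing removes. The ring opens there, leaving O2 and C4 apart at the two ends of a chain.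

Does any new connection appear? None does: the product has no bond between atoms that were apart in the reactant.

What then changes among the bonds that remain? O2-C1 rises to a double bond and becomes the carbonyl group of the aldehyde. C6-C4 rises to a double bond as well. C1-C6, the double bond of the ring, drops to a single bond.

The class is one in which one molecule becomes another; both reaction energies are differences between the reactant and the product, each at its lowest located minimum, product side less reactant side; everything here is at B3LYP-D3(BJ)/def2-SVP in the gas phase, the geometries and harmonic frequencies too. This step's reaction energy is -18.3 kcal/mol in electronic energy and -19.1 kcal/mol with zero-point energy: a correction of -0.8 kcal/mol. With the count of molecules unchanged no vibration is won from free motion or lost to it; each vibration holds zero-point energy even at absolute zero, and the correction comes from how stiff the vibrations are on either side. Whatever the class, over 14,077 computed steps in which one molecule becomes another, the largest with 26 non-hydrogen atoms, the correction has a median of 0.0 kcal/mol, and four in five lie between -0.9 kcal/mol and +1.8 kcal/mol; a step of an unknown class can go by its electronic reaction energy alone, give or take 1.8 kcal/mol. Counting this class alone, 319 steps give a median correction of -0.5 kcal/mol, four in five between -0.9 kcal/mol and -0.2 kcal/mol; this step lies inside that range. The finer rule puts the reaction energy with zero-point energy of a further step of the class at its electronic reaction energy less 0.5 kcal/mol, margin 0.4 kcal/mol, as far as that range reaches from the median; it is the correction's spread that the margin measures: how accurate the reaction energy is at this level is another matter. On this step the coarser rule adds nothing: -18.3 kcal/mol against -19.1 kcal/mol computed, 0.8 kcal/mol apart, inside the coarser rule's margin of 1.8 kcal/mol. The class's rule on this step: -18.3 kcal/mol less 0.5 kcal/mol gives -18.8 kcal/mol, 0.3 kcal/mol from the computed -19.1 kcal/mol, inside the class's margin of 0.4 kcal/mol; on this step the class's rule is the closer of the two.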